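Look at the step as drawn: `CC/[CH:3]=[N+:9](/C)[O-:8].COC(=O)[CH:7]=[CH2:6]>>CC[C@H:3]1[N:9](C)[O:8][CH2:6][C@@H:7]1C(=O)OC`. You have two bonds to make, C3-C7 and O8-C6. C3-N9 drops to a single bond, and C7-C6 drops to a single bond as well. What sits on these atoms? On the left, N9 carries the formal positive charge and O8 the formal negative one, C3 bears an ethyl group, and N9 bears a methyl group. In the second molecule, C7 bears the ester group and C6 is the methylene end. And what do you get? A five-membered ring of C3, C7, C6, O8 and N9, with both formal charges gone.

As drawn, from left to right, this step is a 1,3-dipolar cycloaddition of a nitrone to an alkene. The saddle point we are looking at is endo, with the ester carbonyl group s-cis to the C7-C6 double bond.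

Now for the questions. How high is the barrier? From which point do you count it? And what becomes of the number when you keep the structures and change the method? Let us take them in turn.

The level is ωB97M-V/def2-TZVP//B3LYP-D3(BJ)/def2-SVP in the gas phase, the energies are given in electronic energy and a barrier is counted from the separated molecules, unless something else is named. For this saddle point, the calculation gives a barrier of 7.5 kcal/mol at ωB97M-V/def2-TZVP//B3LYP-D3(BJ)/def2-SVP in the gas phase, in electronic energy, above the separated molecules.

Is that the whole answer? The two partners also sit together in a complex, the minimum at the reactant end of the path, and that gives you a second starting point. Count from there and you have a barrier of 14.2 kcal/mol at ωB97M-V/def2-TZVP//B3LYP-D3(BJ)/def2-SVP in the gas phase, in electronic energy, above the complex of the two partners.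

How far apart do the two zeros lie at the level of the geometries? Counted from the complex of the two partners the barrier in electronic energy at B3LYP-D3(BJ)/def2-SVP in the gas phase is 9.4 kcal/mol higher than counted from the separated molecules. Keep basis-set superposition in mind: with a double-zeta basis, partners that sit close use each other's basis functions, so the complex and the saddle point both come out a few kcal/mol too low relative to the separated molecules.

Now turn to the method. Same structures, several levels: what comes out? Keeping the structures of the saddle point and of the minima on both sides as B3LYP-D3(BJ)/def2-SVP gave them, the barrier in electronic energy above the separated molecules in the gas phase is 2.4 kcal/mol at B3LYP-D3(BJ)/def2-SVP, 10.8 kcal/mol at B3LYP/6-31G(d), 6.1 kcal/mol at M06-2X/6-311+G(d,p), 5.5 kcal/mol at PBE0-D3(BJ)/def2-TZVP and 7.5 kcal/mol at ωB97M-V/def2-TZVP.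

Next, what is the shift for three of these methods? From B3LYP-D3(BJ)/def2-SVP to B3LYP/6-31G(d)//B3LYP-D3(BJ)/def2-SVP the barrier, counted from the separated molecules, rises by 8.4 kcal/mol; both barriers are in electronic energy in the gas phase. Then, from B3LYP-D3(BJ)/def2-SVP to M06-2X/6-311+G(d,p)//B3LYP-D3(BJ)/def2-SVP the barrier, counted from the separated molecules, rises by 3.7 kcal/mol; both barriers are in electronic energy in the gas phase. And from B3LYP-D3(BJ)/def2-SVP to PBE0-D3(BJ)/def2-TZVP//B3LYP-D3(BJ)/def2-SVP the barrier, counted from the separated molecules, rises by 3.1 kcal/mol; both barriers are in electronic energy in the gas phase.

Where does the step lead? You are left with the ring, and there are two values to note. The geometry optimisation gives a reaction energy of -19.0 kcal/mol at B3LYP-D3(BJ)/def2-SVP in the gas phase, in electronic energy, between the minima at the two ends of the path. The step has a reaction energy of -25.1 kcal/mol at ωB97M-V/def2-TZVP//B3LYP-D3(BJ)/def2-SVP in the gas phase, in electronic energy, between the minima at the two ends of the path.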